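The bonds to be made and broken are read off the labelled reaction `C[CH:2]=[C:6]=O.CC(C)(C)OC[CH:1]=[O:5]>>CC(C)(C)OC[C@@H:1]1[C@H:2](C)[C:6](=O)[O:5]1`. Two new bonds form, C2-C1 and C6-O5, and each joins an atom of one molecule to an atom of the other. C2-C6 drops to a single bond, and C1-O5 drops to a single bond; both atom pairs stay bonded, so nothing leaves either molecule. On the left stand two small molecules. One is methylketene: C6 is the central ketene carbon, doubly bonded to C2 on one side and to its own oxygen on the other, and C2 carries the methyl group and one hydrogen. The other is an aldehyde, with C1 as the carbonyl carbon and O5 as the carbonyl oxygen; C1 carries one hydrogen and a methylene group, and that methylene group leads through an ether oxygen to a tert-butyl group. The ketene's own oxygen stays doubly bonded to C6 throughout and becomes the carbonyl oxygen of the product. The ether chain takes no part in the bond changes. On the right, C1 is bonded to C2 and to O5, C2 to C6, and C6 to O5, so the chain closes on itself as a ring. C6 goes from two double bonds to one double bond and two single bonds, while C1 and C2 each end with four single bonds. The drawn product is a beta-lactone: a four-membered ring of three carbons and one oxygen, with an ester group built into it. The methyl group stands on C2 and the tert-butoxymethyl group on C1; each of these ring carbons has four different substituents, so the product as drawn carries two stereocentres. Every atom of both starting molecules ends up in this one product. The drawings leave one question open: how high is the barrier to this ring closure?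

No structure was relaxed in a solvent: each number there rests on single points at the gas-phase geometries and is set against the gas phase; energies are electronic, at B3LYP-D3(BJ)/def2-SVP, the barrier counted from the complex of the two partners; 0.5 kcal/mol or less counts as about the same. For the passage over this saddle point the calculation gives a barrier of 26.2 kcal/mol in the gas phase. In the conductor-like model acetonitrile lowers the barrier by 0.7 kcal/mol and toluene lowers it by 0.4 kcal/mol: the second counts as about the same as in the gas phase. In SMD acetonitrile lowers the barrier by 1.0 kcal/mol and toluene lowers it by 0.6 kcal/mol. Which of the two continuum models is used, the conductor-like one or SMD, moves the barrier by no more than 0.5 kcal/mol for either solvent. By charge is meant the IAO charge. The labelled atoms are, as drawn, C2 and C6 of the ketene and C1 and O5 of the aldehyde; C2-C1 forms, C6-O5 forms, C2-C6 drops to a single bond and C1-O5 drops to a single bond. At the transition state the labelled atoms bear about as much charge, signs aside, as at the reactant end of the path. Take 100 steps computed alike whose labelled atoms bear about as much charge, signs aside, at the transition state: acetonitrile in the conductor-like model lowers the barrier in 55 of them, leaves it about the same in 33 and raises it in 12; this step is among the 55 with the lower barrier; in SMD acetonitrile lowers this step's barrier.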